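`C[Si](C)(C)[C@@H:1]([CH:4]=[CH2:7])[CH2:5][C:3](F)=[CH2:9]`

The trimethylsilyl group sits on C1, which also carries a vinyl group (C4 and C7) and the methylene C5. Next to C5 stands C3, with the fluorine and the methylene end C9. The step as drawn: `C[Si](C)(C)[C@@H:1]([CH:4]=[CH2:7])[CH2:5][C:3](F)=[CH2:9]>>C[Si](C)(C)/[CH:1]=[CH:4]\[CH2:7][CH2:9][C:3](F)=[CH2:5]`. C7-C9 forms and C1-C5 breaks. C4-C1 rises to a double bond and C5-C3 rises to a double bond, while C7-C4 drops to a single bond and C3-C9 drops to a single bond. The step drawn here, read from left to right, is a Cope rearrangement. In the calculated transition state the reacting atoms form a ring of six atoms, in a boat shape.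

One would expect a boat to cost extra over a chair, through eclipsing along the bonds that change and repulsion between the two central carbons. The forecaster reasoned that silicon on C1 should stabilize the radical character developing at that end of the breaking bond. The fluorine on C3 should have a small effect from its central place. The forecaster expected a barrier somewhat under the boat value of the bare diene. The forecaster reasoned that putting silicon on an alkene carbon and turning a terminal alkene into an internal one would be mildly stabilizing. The cis geometry of the silyl group and the chain should take back part of that. The forecaster concluded that the reaction energy would be slightly downhill.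

Here the level is ωB97M-V/def2-TZVP//B3LYP-D3(BJ)/def2-SVP in the gas phase, energies are told in electronic energy and a barrier is measured from the reactant at its lowest located minimum, save where something else is named. The calculation arrives at a barrier of 44.3 kcal/mol at ωB97M-V/def2-TZVP//B3LYP-D3(BJ)/def2-SVP in the gas phase, in electronic energy, above the reactant at its lowest located minimum. The blind forecast of 38.0 kcal/mol for the barrier in electronic energy above the reactant at its lowest located minimum at ωB97M-V/def2-TZVP//B3LYP-D3(BJ)/def2-SVP in the gas phase was 6.3 kcal/mol too low.

Same saddle point, other kinds of energy. With zero-point energy included, the climb stands at a barrier of 43.0 kcal/mol at ωB97M-V/def2-TZVP//B3LYP-D3(BJ)/def2-SVP in the gas phase, in electronic energy with zero-point energy, above the reactant at its lowest located minimum. Enthalpy comes out as a barrier of 42.6 kcal/mol at ωB97M-V/def2-TZVP//B3LYP-D3(BJ)/def2-SVP in the gas phase, in enthalpy, above the reactant at its lowest located minimum. Harmonic free energy brings a barrier of 43.8 kcal/mol at ωB97M-V/def2-TZVP//B3LYP-D3(BJ)/def2-SVP in the gas phase, in free energy (harmonic, 1 atm), above the reactant at its lowest located minimum. Treating the low modes after Grimme yields a barrier of 43.6 kcal/mol at ωB97M-V/def2-TZVP//B3LYP-D3(BJ)/def2-SVP in the gas phase, in free energy (low modes after Grimme, 1 atm), above the reactant at its lowest located minimum.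

A standard state is the reference concentration of a dissolved species, or pressure of a gas, at which its free energy is quoted. Changing that reference in the harmonic treatment leaves a barrier of 43.8 kcal/mol at ωB97M-V/def2-TZVP//B3LYP-D3(BJ)/def2-SVP in the gas phase, in free energy (harmonic, 1 M), above the reactant at its lowest located minimum. The Grimme treatment has its counterpart in a barrier of 43.6 kcal/mol at ωB97M-V/def2-TZVP//B3LYP-D3(BJ)/def2-SVP in the gas phase, in free energy (low modes after Grimme, 1 M), above the reactant at its lowest located minimum.

Now where the step leads. The step ends with a reaction energy of -0.5 kcal/mol at ωB97M-V/def2-TZVP//B3LYP-D3(BJ)/def2-SVP in the gas phase, in electronic energy, between the reactant and the product, each at its lowest located minimum. The blind forecast of -4.0 kcal/mol for the reaction energy in electronic energy between the reactant and the product, each at its lowest located minimum at ωB97M-V/def2-TZVP//B3LYP-D3(BJ)/def2-SVP in the gas phase was 3.5 kcal/mol too low. The path itself has a reaction energy of 0.8 kcal/mol at ωB97M-V/def2-TZVP//B3LYP-D3(BJ)/def2-SVP in the gas phase, in electronic energy, between the minima at the two ends of the path. The same pair of minima shows a reaction energy of -0.9 kcal/mol at B3LYP-D3(BJ)/def2-SVP in the gas phase, in electronic energy, between the minima at the two ends of the path.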